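`CCO[C:9]1=[C:3](C)[CH2:5][S@:8](=O)[O:4][CH2:6]1`

How high is the barrier for losing sulfur dioxide from this ring, and how far does the number depend on the level of theory?

Let us begin with the ring of atoms in which the bonds change. Walk round it from C9 to C3, on to C5, S8 and O4, then to C6 and back to C9: six atoms in all. Here is the whole reaction as drawn: `CCO[C:9]1=[C:3](C)[CH2:5][S@:8](=O)[O:4][CH2:6]1>>CCO[C:9]([C:3](C)=[CH2:5])=[CH2:6].O=[S:8]=[O:4]`.

As drawn, from left to right, this step is a retro-hetero-Diels-Alder loss of sulfur dioxide from a sultine to a diene.

Now read the two sides against each other, one bond at a time. C5-S8 breaks and C6-O4 breaks, so S8 leaves the ring carrying O4 and its other oxygen. What remains is a chain of four carbons: C5, C3, C9 and C6. C5-C3 rises to a double bond, C9-C6 rises to a double bond, and C3-C9 drops to a single bond. In the departing molecule, O4-S8 rises to a double bond. The ethoxy group stays on C9 and the methyl group stays on C3.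

At the saddle point the reacting atoms form a ring of six atoms, and the shape is exo. That saddle point and the minima on both sides were optimised at B3LYP-D3(BJ)/def2-SVP in the gas phase; each other level here is a single point on those structures. So three things are open. How high does each level put the barrier? What reaction energy does each level give? And how large is each shift, counted against the level of the optimisation?

One convention covers everything that comes: unless the sentence names something else, read every energy as electronic energy at B3LYP-D3(BJ)/def2-SVP in the gas phase and every barrier as measured from the reactant at its lowest located minimum.

The level of the optimisation itself comes to a 19.6 kcal/mol barrier at B3LYP-D3(BJ)/def2-SVP in the gas phase, in electronic energy, above the reactant at its lowest located minimum. With the dispersion term left out, the calculation gives a 20.7 kcal/mol barrier at B3LYP/def2-SVP//B3LYP-D3(BJ)/def2-SVP in the gas phase, in electronic energy, above the reactant at its lowest located minimum. Another basis set brings a 20.0 kcal/mol barrier at B3LYP/6-31G(d)//B3LYP-D3(BJ)/def2-SVP in the gas phase, in electronic energy, above the reactant at its lowest located minimum. The last level, with its own functional and basis set, yields a 26.4 kcal/mol barrier at ωB97M-V/def2-TZVP//B3LYP-D3(BJ)/def2-SVP in the gas phase, in electronic energy, above the reactant at its lowest located minimum.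

Now the two ends of the step. The level of the optimisation assigns it a reaction energy of 11.7 kcal/mol at B3LYP-D3(BJ)/def2-SVP in the gas phase, in electronic energy, between the separate, relaxed molecules of the two sides. With the dispersion term left out, the step has a reaction energy of 5.2 kcal/mol at B3LYP/def2-SVP//B3LYP-D3(BJ)/def2-SVP in the gas phase, in electronic energy, between the separate, relaxed molecules of the two sides. Another basis set comes with a reaction energy of 4.4 kcal/mol at B3LYP/6-31G(d)//B3LYP-D3(BJ)/def2-SVP in the gas phase, in electronic energy, between the separate, relaxed molecules of the two sides. The last level assigns a reaction energy of 5.2 kcal/mol at ωB97M-V/def2-TZVP//B3LYP-D3(BJ)/def2-SVP in the gas phase, in electronic energy, between the separate, relaxed molecules of the two sides.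

That leaves the shifts of the barrier, taken level by level in the same sequence. For the dispersion term, at B3LYP-D3(BJ)/def2-SVP, in electronic energy, the D3(BJ) dispersion term lowers the barrier, counted from the reactant at its lowest located minimum, by 1.1 kcal/mol. For the other basis set, with B3LYP-D3(BJ)/def2-SVP as the reference, B3LYP/6-31G(d)//B3LYP-D3(BJ)/def2-SVP moves the barrier, counted from the reactant at its lowest located minimum, by no more than 0.4 kcal/mol, in electronic energy in the gas phase: the two values count as about the same (this shift includes the effect of dropping the dispersion correction). And for the last level, with B3LYP-D3(BJ)/def2-SVP as the reference, ωB97M-V/def2-TZVP//B3LYP-D3(BJ)/def2-SVP gives a barrier, counted from the reactant at its lowest located minimum, that is 6.8 kcal/mol higher, in electronic energy in the gas phase.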